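`[H]/N=[CH:9]/[N:3](C)[CH:7]=[O:6]`

Bonds to make and break here: C9-O6 has to form and N3-C9 has to break, in `[H]/N=[CH:9]/[N:3](C)[CH:7]=[O:6]>>[H]/N=[CH:9]/[O:6]/[CH:7]=[N:3]/C`.

In this step a carbon-oxygen bond forms, a carbon-nitrogen bond breaks, a carbon-nitrogen single bond becomes a double bond and a carbon-oxygen double bond becomes a single bond; the steps of its class, steps that start from one molecule, taken from two public data sets and computed anew, all share this pattern of bonds between the same elements. In the steps of one class the same bonds change and the same ones share an atom; the members have at most 10 non-hydrogen atoms.

The reactant is one open-chain molecule with N3 at its centre. N3 is an amide-type nitrogen carrying three carbons: a methyl group, the formyl carbon C7, and C9. C9 bears one hydrogen and a double bond to an imine nitrogen, and that nitrogen bears a hydrogen of its own. C7 bears one hydrogen and a double bond to O6, and O6 has no other neighbour. As drawn, no atom carries a formal charge and the molecule has no ring.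

The new partner of O6 is C9, the carbon that N3 gives up. C9-O6 forms and N3-C9 breaks. N3-C7 rises to a double bond, and C7-O6 drops to a single bond. At the saddle point the reacting atoms C9, N3, C7 and O6 form a ring of four atoms. The product is an open-chain isomer: O6 now bridges C7 and C9, and N3, with its methyl group, is an imine nitrogen double-bonded to C7.

Both barriers count from the minimum at the reactant end of the path, at B3LYP-D3(BJ)/def2-SVP in the gas phase, with geometries and harmonic frequencies of that level; in this class one molecule passes through the saddle point. Vibrations keep half a quantum each even at absolute zero: the zero-point energy; its change on the way to the saddle point goes into the barrier. With zero-point energy the barrier of this step reads 59.0 kcal/mol, in electronic energy 61.5 kcal/mol: they differ by the correction, -2.5 kcal/mol. In the 111 steps counted for this class the median correction is -2.5 kcal/mol, four in five from -2.8 kcal/mol to -1.6 kcal/mol; this step's correction lies inside that range. A margin of 0.9 kcal/mol around the electronic barrier less 2.5 kcal/mol took in at least four in five of these steps: keep it for a further step. 61.5 kcal/mol less 2.5 kcal/mol leaves 59.0 kcal/mol; computed: 59.0 kcal/mol; the gap, 0.0 kcal/mol, lies inside the margin.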